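In `C[c:5]1[n:9][cH:8][cH:4][n:2][n:7]1.C=CC[CH:11]=[CH2:6]>>C=CC[C@H:11]1[C@@:5]2(C)[N:9]=[CH:8][C@H:4]([N:2]=[N:7]2)[CH2:6]1`, the methyl group sits on C5, one of the two ring carbons that react, and the nitrogens N7 and N9 flank that carbon. The other reacting ring carbon, C4, lies across the six-membered ring from C5; it carries a hydrogen and has N2 and C8 as neighbours. N7 and N2 are bonded to each other and form one edge of the ring, while N9 and C8, the latter also with a hydrogen, form the opposite edge. The ring thus holds three nitrogens and three carbons, and the methyl group is its one substituent. The partner is a chain of five carbons with a double bond at each end and one methylene group between them. One of these double bonds reacts, C11-C6. C6 is a methylene end, bonded to two hydrogens; C11 carries one hydrogen and an allyl group, whose own double bond stands unchanged in the product. The reacting pairs can be read from the product: C5-C11 forms, and C4-C6 forms. The carbon with the methyl group is thus joined to the alkene carbon with the allyl group, and the ring carbon with the hydrogen to the methylene end. C5 ends up with four substituents: the methyl group, N7, N9 and C11. C4 ends up with N2, C8, C6 and its hydrogen. Nothing leaves in this step, and no bond breaks as drawn. The ring stays whole, and its bonds are redrawn: C5-N7, C5-N9, N2-C4 and C8-C4 drop to single bonds, while N7-N2 and N9-C8 rise to double bonds. C11-C6 drops to a single bond. C5 and C4 are then bridgeheads joined by three two-atom bridges: N9 and C8, N7 and N2, C11 and C6. Any two of these bridges, with C5 and C4, make up a six-membered ring.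

Energies are electronic, at B3LYP-D3(BJ)/def2-SVP; the barrier is counted from the complex of the two partners; each number in a solvent rests on single points at the gas-phase geometries and is set against the gas phase; 0.5 kcal/mol or less counts as about the same. The calculation finds a barrier of 24.0 kcal/mol in the gas phase for this step. For acetonitrile, the conductor-like model lowers the barrier by 0.9 kcal/mol; SMD lowers it by 0.4 kcal/mol: the second counts as about the same as in the gas phase. For toluene, the conductor-like model lowers the barrier by 0.5 kcal/mol; SMD raises it by 0.3 kcal/mol: both count as about the same as in the gas phase. Between the two solvents in the conductor-like model the barrier differs by 0.4 kcal/mol, which counts as about the same. The charges are IAO charges. The labelled atoms are C5, N9, C8, C4, N2 and N7 of the ring and C11 and C6 of the reacting double bond: at them C5-C11 and C4-C6 form, N7-N2 and N9-C8 rise to double bonds, and C5-N7, C5-N9, N2-C4, C8-C4 and C11-C6 drop to single bonds. At the transition state the labelled atoms bear about as much charge, signs aside, as at the reactant end of the path: within 0.10 e. Take the 8,461 steps computed alike whose labelled atoms bear about as much charge, signs aside, at the transition state, within 0.10 e: in every 100 of them acetonitrile in the conductor-like model lowers the barrier in 54, leaves it about the same in 33 and raises it in 13; this step is among the 54 with the lower barrier; in SMD acetonitrile leaves this step's barrier about the same.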